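Exam question: how high is the barrier of the step `COC[C@@H:6]1[CH:3]=[C:1](C(F)(F)F)[O:9]1>>COC/[CH:6]=[CH:3]/[C:1](C(F)(F)F)=[O:9]`, and how many correct numbers can be quoted for that one saddle point?

The bond that has to break is O9-C6, and no new pair of atoms has to be joined. The remaining bonds of the ring are redrawn: O9-C1 rises to a double bond, C3-C6 rises to a double bond, and C1-C3 drops to a single bond. The step drawn here, read from left to right, is a four-electron ring opening of a 2H-oxete. The reactant as drawn holds a ring of four atoms, and the product holds no ring. The trifluoromethyl group stands on C1 in both structures, and the methoxymethyl group stands on C6. C1 ends as a ketone carbon, and C3 and C6 end as the two carbons of an alkene joined to it.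

Four questions are now open. How high does the saddle point stand above the reactant? Does that height stay put when the same structures go to other levels of theory? What happens to it once a continuum surrounds the molecule? And where does the step end?

Any energy needs its convention: the setting, unless another is named: electronic energy, ωB97M-V/def2-TZVP//B3LYP-D3(BJ)/def2-SVP, the gas phase; a barrier is measured from the reactant at its lowest located minimum. The calculation assigns the step a barrier of 24.7 kcal/mol in electronic energy above the reactant at its lowest located minimum at ωB97M-V/def2-TZVP//B3LYP-D3(BJ)/def2-SVP in the gas phase.

The next question is the level of theory. Keeping the structures of the saddle point and of the minima on both sides as B3LYP-D3(BJ)/def2-SVP gave them, the barrier in electronic energy above the reactant at its lowest located minimum in the gas phase is 22.4 kcal/mol at B3LYP-D3(BJ)/def2-SVP, 29.1 kcal/mol at M06-2X/6-31G(d), 24.5 kcal/mol at ωB97X-D/6-311+G(d,p) and 24.7 kcal/mol at ωB97M-V/def2-TZVP. Each shift can also be stated on its own. For the first comparison, going from B3LYP-D3(BJ)/def2-SVP to M06-2X/6-31G(d)//B3LYP-D3(BJ)/def2-SVP, in electronic energy in the gas phase, raises the barrier, counted from the reactant at its lowest located minimum, by 6.7 kcal/mol. For the second, going from B3LYP-D3(BJ)/def2-SVP to ωB97X-D/6-311+G(d,p)//B3LYP-D3(BJ)/def2-SVP, in electronic energy in the gas phase, raises the barrier, counted from the reactant at its lowest located minimum, by 2.1 kcal/mol.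

The surrounding medium comes last. With the first continuum, at B3LYP-D3(BJ)/def2-SVP, in electronic energy, a conductor-like polarizable continuum model of acetonitrile in place of the gas phase lowers the barrier, counted from the reactant at its lowest located minimum, by 2.1 kcal/mol. With a second model of that solvent, at B3LYP-D3(BJ)/def2-SVP, in electronic energy, the SMD (solvation model based on density) continuum model of acetonitrile in place of the gas phase lowers the barrier, counted from the reactant at its lowest located minimum, by 2.2 kcal/mol. With a different solvent, at B3LYP-D3(BJ)/def2-SVP, in electronic energy, a conductor-like polarizable continuum model of toluene in place of the gas phase lowers the barrier, counted from the reactant at its lowest located minimum, by 1.1 kcal/mol.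

It remains to see where the step leads. The path ends with a reaction energy of -26.3 kcal/mol in electronic energy between the minima at the two ends of the path at B3LYP-D3(BJ)/def2-SVP in the gas phase. The step also has a reaction energy of -23.2 kcal/mol in electronic energy between the minima at the two ends of the path at ωB97M-V/def2-TZVP//B3LYP-D3(BJ)/def2-SVP in the gas phase.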